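`[CH2:7]=[N+:6]=[N-:5].COC(OC)[CH:1]=[C:4](C)C`

In both reactions the alkene carbon C4 carries two methyl groups, and the alkene carbon C1 carries one hydrogen and the group that varies. That group is dimethoxymethyl in `COC(OC)[CH:1]=[C:4](C)C` and dimethylcarbamoyl in `CN(C)C(=O)[CH:1]=[C:4](C)C`. The dimethoxymethyl group joins C1 through a saturated carbon bearing two methoxy groups, and the dimethylcarbamoyl group joins C1 through a carbonyl carbon bearing a dimethylamino group. The partner in both is diazomethane, `[CH2:7]=[N+:6]=[N-:5]`. The reactions as drawn are `[CH2:7]=[N+:6]=[N-:5].COC(OC)[CH:1]=[C:4](C)C>>COC(OC)[C@H:1]1[N:5]=[N:6][CH2:7][C:4]1(C)C` and `[CH2:7]=[N+:6]=[N-:5].CN(C)C(=O)[CH:1]=[C:4](C)C>>CN(C)C(=O)[C@H:1]1[N:5]=[N:6][CH2:7][C:4]1(C)C`. Two bonds form, C7-C4 and N5-C1, and a five-membered ring closes. In the same step C4-C1 drops to a single bond, and so does C7-N6. The varied group stands on C1, an atom that gains a bond, and next to C4, which gains the other one.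

The forecaster reasoned that diazomethane would react as a nucleophilic dipole and that the energy of the alkene's empty orbital would control the reaction. It thought that the carbonyl of the dimethylcarbamoyl group would withdraw electron density from the double bond and make C4 the electrophilic end for C7. The forecaster judged that the amide nitrogen would push back into the carbonyl and temper this effect. The dimethoxymethyl group was thought to offer only inductive withdrawal through its saturated carbon. The forecaster concluded that the dimethylcarbamoyl member would have the lower barrier, and it guessed a size for the gap.

Unless something else is named, an energy here is an electronic energy at ωB97M-V/def2-TZVP on geometries from B3LYP-D3(BJ)/def2-SVP in the gas phase and a barrier is counted from the separated molecules. The blind forecast that the dimethylcarbamoyl member would have the lower barrier holds: the barrier in electronic energy above the separated molecules at ωB97M-V/def2-TZVP//B3LYP-D3(BJ)/def2-SVP in the gas phase for the dimethylcarbamoyl member, 14.4 kcal/mol, is lower than that for the dimethoxymethyl member, 16.9 kcal/mol. On the size of the difference, the blind forecast of 4.0 kcal/mol for the gap by which the dimethylcarbamoyl member would lie below the other, both barriers taken in electronic energy above the separated molecules at ωB97M-V/def2-TZVP//B3LYP-D3(BJ)/def2-SVP in the gas phase, came out 1.5 kcal/mol too large, which counts as a hit. In the calculation, the barrier in electronic energy above the separated molecules at ωB97M-V/def2-TZVP//B3LYP-D3(BJ)/def2-SVP in the gas phase of the dimethylcarbamoyl member lies 2.5 kcal/mol below that of the dimethoxymethyl member.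

At the varied carbon the new bond is N5-C1. N5-C1 at the transition state of the dimethoxymethyl member, 2.36 Å, is shorter than that bond at the transition state of the dimethylcarbamoyl member, 2.47 Å. At the neighbouring carbon C4 the new bond is C7-C4. C7-C4 at the transition state of the dimethylcarbamoyl member, 2.12 Å, is shorter than that bond at the transition state of the dimethoxymethyl member, 2.20 Å. By bond order is meant the Wiberg bond order in the IAO basis, at B3LYP-D3(BJ)/def2-SVP. On that measure, at the transition state of the dimethylcarbamoyl member, N5-C1 is less advanced than C7-C4. The transition state is early in both members, and the two members are about the same in the share of its change in bond order that C7-C4 has made and the share of its change in bond order that N5-C1 has made, all at the transition state. The step ends in the ring products `COC(OC)[C@H]1N=NCC1(C)C` and `CN(C)C(=O)[C@H]1N=NCC1(C)C`, and the reaction energy in electronic energy between the separate, relaxed molecules of the two sides at ωB97M-V/def2-TZVP//B3LYP-D3(BJ)/def2-SVP in the gas phase for the dimethylcarbamoyl member, -34.3 kcal/mol, is higher than that for the dimethoxymethyl member, -40.0 kcal/mol. The barrier in electronic energy above the separated molecules at B3LYP-D3(BJ)/def2-SVP in the gas phase for the dimethoxymethyl member, 13.6 kcal/mol, is higher than that for the dimethylcarbamoyl member, 11.0 kcal/mol.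

Does the C7-C4 distance at the transition state go along with the barrier?

In this pair the lower barrier in electronic energy above the separated molecules at ωB97M-V/def2-TZVP//B3LYP-D3(BJ)/def2-SVP in the gas phase goes with the shorter C7-C4 distance at the transition state.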